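Two new bonds have to be made in `C=CC[N:1]=[N+:7]=[N-:9].C[C:3]#[CH:8]>>C=CC[n:1]1[n:7][n:9][cH:8][c:3]1C`: N1-C3 and N9-C8. Nothing has to be broken outright: N1, N7 and N9 remain a connected chain of three nitrogen atoms, and C3 remains joined to C8. As drawn, from left to right, this step is a 1,3-dipolar cycloaddition of an azide to an alkyne. In the azide the chain runs from N1, which carries the allyl group through its methylene carbon, over the central N7, which bears the formal positive charge, to the terminal N9, which bears the formal negative charge. In the alkyne, C3 carries the methyl group and C8 carries the hydrogen atom. The drawing joins N1 to C3 and N9 to C8, so the two ends of the azide chain meet the two carbons of the triple bond and a ring of five atoms closes: N1, N7, N9, C8 and C3. In that ring the allyl group stands on N1 and the methyl group on the neighbouring C3, while the hydrogen atom on C8 stands next to N9. The allyl group ends in a carbon-carbon double bond that is drawn alike on both sides. N1-N7 and N7-N9 are drawn double in the azide and C3-C8 triple in the alkyne; in the product each is a bond of the new ring.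

For what comes, unless the sentence names something else, read every energy as electronic energy at B3LYP-D3(BJ)/def2-SVP in the gas phase and every barrier as measured from the complex of the two partners. Throughout, bond orders are Wiberg bond orders in the IAO basis. Along the path the bonds change in one stage. The atoms to look at are N1 with C3, and N9 with C8. 4% of the way along the stretch of the path in which the bonds change, the electronic energy at B3LYP-D3(BJ)/def2-SVP in the gas phase lies 12.7 kcal/mol above the complex of the two partners; N1-C3 measures 2.46 Å (bond order 0.08), N9-C8 measures 2.45 Å (0.09). Where does the transition state lie? The transition state comes at 29% of the stretch of the path in which the bonds change. How high is the barrier there? The calculation gives a barrier of 18.7 kcal/mol in electronic energy above the complex of the two partners at B3LYP-D3(BJ)/def2-SVP in the gas phase. Beside it stands a barrier of 23.2 kcal/mol in electronic energy above the complex of the two partners at ωB97M-V/def2-TZVP//B3LYP-D3(BJ)/def2-SVP in the gas phase. How far have the bond changes come there? Judged by how far the bond changes have come at the transition state, 22% on average (under 40% early, over 60% late), the transition state is early; the per cent of the stretch says where it lies on the way, which is another measure. And what separates N1 from C3, and N9 from C8, at that point? 29% of the way along the stretch of the path in which the bonds change, the electronic energy at B3LYP-D3(BJ)/def2-SVP in the gas phase lies 18.7 kcal/mol above the complex of the two partners; N1-C3 measures 2.22 Å (bond order 0.26), N9-C8 measures 2.15 Å (0.32). In the calculation, the point at 29% of that stretch is not the path's end: its energy stands 88.8 kcal/mol above the minimum at the product end of the path. The whole step shows a reaction energy that comes to -70.1 kcal/mol in electronic energy between the minima at the two ends of the path at B3LYP-D3(BJ)/def2-SVP in the gas phase.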